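`CC(=O)[CH:5]=[N+:6]=[N-:1].CO[C:9]#[CH:8]`

Two new bonds have to be made, C5-C8 and N1-C9, in the step `CC(=O)[CH:5]=[N+:6]=[N-:1].CO[C:9]#[CH:8]>>CO[C:9]1=[CH:8][C@@H:5](C(C)=O)[N:6]=[N:1]1`. In the diazo compound on the left, C5 carries a hydrogen and the acetyl group and is joined by a double bond to N6, and N6 is joined in turn to the terminal N1. In the alkyne, C9 carries the methoxy group and is triply bonded to C8, which carries a hydrogen. On the right, C5-N6 drops to a single bond and C8-C9 drops to a double bond. C5, N6, N1, C9 and C8 make up a ring of five atoms in the product, with one double bond between N6 and N1 and another between C9 and C8. The step drawn here, read from left to right, is a 1,3-dipolar cycloaddition of a diazo compound to an alkyne.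

The saddle point of this step and the minima on both sides were optimised at B3LYP-D3(BJ)/def2-SVP in the gas phase, and every other level discussed here is a single point on those structures. At the saddle point the reacting atoms form a ring of five atoms, and the arrangement is s-trans: the oxygen of the non-reacting carbonyl group on C5 lies on the side of its bond to C5 away from the double bond C5-N6. Three questions are open. How high is this saddle point at each level? What reaction energy does each level assign to the step? And how far does each barrier stand from the one at the level of the geometry?

Unless something else is named, an energy here is an electronic energy at B3LYP-D3(BJ)/def2-SVP in the gas phase and a barrier is counted from the separated molecules. On that footing, the step has a barrier of 14.7 kcal/mol in electronic energy above the separated molecules at B3LYP-D3(BJ)/def2-SVP in the gas phase. The other barriers are taken as two pairs. The first pair opens with a barrier of 17.7 kcal/mol in electronic energy above the separated molecules at M06-2X/6-311+G(d,p)//B3LYP-D3(BJ)/def2-SVP in the gas phase. It closes with a barrier of 19.7 kcal/mol in electronic energy above the separated molecules at M06-2X/def2-TZVP//B3LYP-D3(BJ)/def2-SVP in the gas phase. The second pair opens with a barrier of 17.6 kcal/mol in electronic energy above the separated molecules at ωB97X-D/def2-SVP//B3LYP-D3(BJ)/def2-SVP in the gas phase. It closes with a barrier of 20.5 kcal/mol in electronic energy above the separated molecules at ωB97X-D/def2-TZVP//B3LYP-D3(BJ)/def2-SVP in the gas phase.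

Now the two ends of the step. The geometry's own level assigns a reaction energy of -56.0 kcal/mol in electronic energy between the separate, relaxed molecules of the two sides at B3LYP-D3(BJ)/def2-SVP in the gas phase. In the first pair, the calculation gives a reaction energy of -56.2 kcal/mol in electronic energy between the separate, relaxed molecules of the two sides at M06-2X/6-311+G(d,p)//B3LYP-D3(BJ)/def2-SVP in the gas phase. Its second member yields a reaction energy of -53.9 kcal/mol in electronic energy between the separate, relaxed molecules of the two sides at M06-2X/def2-TZVP//B3LYP-D3(BJ)/def2-SVP in the gas phase. The second pair begins with a reaction energy of -62.7 kcal/mol in electronic energy between the separate, relaxed molecules of the two sides at ωB97X-D/def2-SVP//B3LYP-D3(BJ)/def2-SVP in the gas phase. Its other member yields a reaction energy of -57.4 kcal/mol in electronic energy between the separate, relaxed molecules of the two sides at ωB97X-D/def2-TZVP//B3LYP-D3(BJ)/def2-SVP in the gas phase.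

There remains the distance of each barrier from the one at the level of the geometry, in the same order. For the first pair, going from B3LYP-D3(BJ)/def2-SVP to M06-2X/6-311+G(d,p)//B3LYP-D3(BJ)/def2-SVP, in electronic energy in the gas phase, raises the barrier, counted from the separated molecules, by 3.0 kcal/mol. Its second member stands as follows: going from B3LYP-D3(BJ)/def2-SVP to M06-2X/def2-TZVP//B3LYP-D3(BJ)/def2-SVP, in electronic energy in the gas phase, raises the barrier, counted from the separated molecules, by 5.0 kcal/mol. For the second pair, going from B3LYP-D3(BJ)/def2-SVP to ωB97X-D/def2-SVP//B3LYP-D3(BJ)/def2-SVP, in electronic energy in the gas phase, raises the barrier, counted from the separated molecules, by 2.9 kcal/mol. Finally, going from B3LYP-D3(BJ)/def2-SVP to ωB97X-D/def2-TZVP//B3LYP-D3(BJ)/def2-SVP, in electronic energy in the gas phase, raises the barrier, counted from the separated molecules, by 5.8 kcal/mol.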